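`FC(F)(F)[C:6]#[N+:4][O-:2].COC[C:3]#[N:7]`

Which bonds change when this nitrile oxide meets this nitrile, and what barrier does the step have?

On C6 of the nitrile oxide sits a trifluoromethyl group. C6 is triply bonded to N4, which carries a formal positive charge and bears O2 with a formal negative charge. On C3 of the nitrile sits a methoxymethyl group, its methylene end bonded to C3 and its ether oxygen joined to a methyl group. C3 is triply bonded to N7, a terminal nitrogen with no substituent. The reaction as drawn is `FC(F)(F)[C:6]#[N+:4][O-:2].COC[C:3]#[N:7]>>COC[c:3]1[o:2][n:4][c:6](C(F)(F)F)[n:7]1`. The step drawn here, read from left to right, is a 1,3-dipolar cycloaddition of a nitrile oxide to a nitrile.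

The three atoms C6, N4 and O2 form a chain in the nitrile oxide, and its two end atoms, C6 and O2, are the ones that gain new partners. Two bonds form in the same step: C6-N7 joins the carbon of the nitrile oxide to the nitrogen of the nitrile, and O2-C3 joins the oxygen of the nitrile oxide to the carbon of the nitrile. C6-N4 drops to a double bond. N7-C3 drops to a double bond. Nothing leaves, and no hydrogen shifts: every atom of both reactants stands in the product. The formal charges on N4 and O2 are gone as drawn. The product holds a new ring of five atoms, in which C3 now bears the methoxymethyl group and C6 the trifluoromethyl group.

Barriers from the separated molecules, in electronic energy, in the gas phase, on geometries optimised at B3LYP-D3(BJ)/def2-SVP. This step's barrier reads 8.9 kcal/mol at B3LYP-D3(BJ)/def2-SVP and 11.3 kcal/mol at B3LYP-D3(BJ)/def2-TZVP, a move by +2.4 kcal/mol. Over 63 steps of the class, computed alike, that change has a median of +2.6 kcal/mol; its middle eight tenths run from +1.9 kcal/mol to +3.4 kcal/mol: this step lies inside that span. A next step of this class computed alike: its barrier at B3LYP-D3(BJ)/def2-SVP plus the class's median, give or take 0.8 kcal/mol, is what to expect at B3LYP-D3(BJ)/def2-TZVP: it held in eight of ten or more of these steps. For this step too the sum came within the allowance: 11.5 kcal/mol, 0.2 kcal/mol from its barrier at B3LYP-D3(BJ)/def2-TZVP; without the median added the miss is 2.4 kcal/mol; this step is one of the 63 steps counted.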